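In `CS[C:9](=[S:3])[O:2][CH2:6]/[CH:1]=[CH:7]/C1CCCC1>>CS[C:9]([S:3][C@@H:7](C1CCCC1)[CH:1]=[CH2:6])=[O:2]`, S3-C7 has to form and O2-C6 has to break. The step drawn here, read from left to right, is a [3,3] rearrangement of an O-allylic thiono compound to the S-allylic thiolo compound, drawn as one step.

I read the drawing atom by atom. O2 sits between C9 and the methylene carbon C6. C9 carries the double-bonded sulfur S3 and a methylthio group. C6 is joined to C1, C1 is double-bonded to C7, and C7 bears the cyclopentyl ring. Now the product. C9-O2 rises to a double bond. S3-C9 drops to a single bond. C6-C1 rises to a double bond. C1-C7 drops to a single bond. I walk the chain: S3, C9, O2, C6, C1, C7. The reacting atoms form a ring of six atoms, and the calculation has a chair at the saddle point.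

Three questions stand open. How stretched are the two key bonds there? Which of them moves ahead of the other? How high is the climb?

Lengths come next. I note O2-C6 measuring 1.45 Å at the reactant end of the path and S3-C7 measuring 1.87 Å at the product end of the path for scale. The optimised saddle point has lengths of 2.71 Å for S3-C7 and 1.97 Å for O2-C6 at the transition state.

How far has each bond come? For this, by bond order is meant the Wiberg bond order in the IAO basis, by charge the IAO charge, at B3LYP-D3(BJ)/def2-SVP. S3-C7 has covered 25% of the way to its product bond order at the transition state. O2-C6 has covered 60% of the way to its product bond order. Along the path O2-C6 changes before S3-C7. I take the mean as well: the two forming and breaking bonds have made 43% of their change in bond order on average at the transition state. The synchronicity goes beside it, and I write down a synchronicity of 0.59 at the transition state.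

What about the bonds around the ring? On the side of C9, I read a C9-O2 bond order of 1.44 at the transition state and an S3-C9 bond order of 1.38. On the allyl side, I read a C6-C1 bond order of 1.40 and a C1-C7 bond order of 1.52.

Does charge gather on O2 as its bond to C6 opens? I compare the two points, and O2 has a charge of -0.29 e on O2 at the reactant end of the path and a charge of -0.40 e on O2 at the transition state. And C7, the carbon that S3 has to reach? It has a charge of -0.10 e on C7 at the reactant end of the path and a charge of -0.02 e on C7 at the transition state.

Where does the saddle point lie between the two ends? The saddle point is central. Is there an intermediate stop on the way? Along the path the bonds change in one stage.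

Now the energy. Here the level is ωB97M-V/def2-TZVP//B3LYP-D3(BJ)/def2-SVP in the gas phase, energies are told in electronic energy and a barrier is measured from the reactant at its lowest located minimum, save where something else is named. The climb comes out as a barrier of 27.5 kcal/mol above the reactant at its lowest located minimum, in electronic energy at ωB97M-V/def2-TZVP//B3LYP-D3(BJ)/def2-SVP in the gas phase. Where does the step end? The calculation closes it with a -14.0 kcal/mol reaction energy between the reactant and the product, each at its lowest located minimum, in electronic energy at ωB97M-V/def2-TZVP//B3LYP-D3(BJ)/def2-SVP in the gas phase.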